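Question: for the addition of `CC(=O)C#[N+][O-]` to `C#CSC` that gives `CSc1cc(C(C)=O)no1`, follow the reaction along its computed path and say where the transition state lies, in what sequence the new bonds are made and how high the barrier is.

Answer. Start at the reactant end, where every bond is still as drawn. With labels the whole reaction is `CC(=O)[C:8]#[N+:7][O-:3].CS[C:6]#[CH:1]>>CS[c:6]1[o:3][n:7][c:8](C(C)=O)[cH:1]1`. In the nitrile oxide `CC(=O)[C:8]#[N+:7][O-:3]` the carbon C8 carries the acetyl group and is joined by a triple bond to N7, which bears a formal positive charge; N7 is bonded to O3, which bears a formal negative charge. In the alkyne `CS[C:6]#[CH:1]` the carbon C6 carries the methylthio group and C1 carries a hydrogen atom. The product `CS[c:6]1[o:3][n:7][c:8](C(C)=O)[cH:1]1` holds a ring of five atoms, made up of C6, O3, N7, C8 and C1. Two bonds are needed to close it. C8-C1 forms between the carbon of the nitrile oxide and the hydrogen-bearing carbon of the alkyne. O3-C6 forms between the oxygen and the sulfur-bearing carbon. Within the ring, the triple bonds of the reactants appear with reduced order in the drawn product. At the transition state the reacting atoms form a ring of five atoms.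

Three things are open. Where on the path does the transition state lie? Do the two new bonds come into being side by side, or one after the other? How high is the barrier?

Two conventions are needed for what comes next. For the bonds, by bond order is meant the Wiberg bond order in the IAO basis, by charge the IAO charge. For the energies, the level is B3LYP-D3(BJ)/def2-SVP in the gas phase and the energies are given in electronic energy, unless something else is named; a barrier is counted from the complex of the two partners.

The place to look near the reactant end is the pair of distances between the atoms that are to be joined, carbon to carbon on one side and oxygen to carbon on the other. In the calculation, at 2% of the stretch of the path in which the bonds change the electronic energy at B3LYP-D3(BJ)/def2-SVP in the gas phase is 6.2 kcal/mol above the complex of the two partners, with C8-C1 at 2.34 Å (bond order 0.12), O3-C6 at 3.50 Å (0.03).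

Now the position of the saddle point on this scale. According to the computed path, the transition state lies at 13% of the stretch of the path in which the bonds change.

The height of that saddle point is the next item. The climb comes out as a barrier in electronic energy above the complex of the two partners at B3LYP-D3(BJ)/def2-SVP in the gas phase that comes to 8.6 kcal/mol. A single-point energy on the same geometries yields a barrier in electronic energy above the complex of the two partners at ωB97M-V/def2-TZVP//B3LYP-D3(BJ)/def2-SVP in the gas phase that comes to 14.4 kcal/mol.

Beyond the saddle point, what is worth watching is the oxygen side of the ring, and beside it the length that the carbon-carbon contact has reached. Toward the product end, at 74% of the stretch of the path in which the bonds change the electronic energy at B3LYP-D3(BJ)/def2-SVP in the gas phase is 30.7 kcal/mol below the complex of the two partners, with C8-C1 at 1.46 Å (bond order 1.07), O3-C6 at 2.14 Å (0.51).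

That leaves the question of sequence, which is settled by following both bond orders over the whole stretch: along the path C8-C1 changes before O3-C6.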